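Student: What changes, bond by bond, when this bicyclic dinitrile gives up ethylene?

Tutor: In `CC(C)[C:9]1=[CH:11][C@@H:4]2[CH2:2][CH2:1][C@H:8]1[C:3](C#N)=[C:6]2C#N>>CC(C)[c:9]1[cH:11][cH:4][c:6](C#N)[c:3](C#N)[cH:8]1.[CH2:2]=[CH2:1]` the two cyano groups stand on C3 and C6 and the isopropyl group on C9, and each of these three carbons is one bond away from a reacting bridgehead, C4 or C8. As drawn, from left to right, this step is a retro-Diels-Alder loss of an alkene from a bicyclooctadiene to an arene. The molecule on the left, `CC(C)[C:9]1=[CH:11][C@@H:4]2[CH2:2][CH2:1][C@H:8]1[C:3](C#N)=[C:6]2C#N`, has C4 and C8 as its two bridgehead carbons, each bearing one hydrogen. Three bridges of two atoms join them, and two of these are drawn with a double bond, C11-C9 and C3-C6. The third bridge is saturated: two methylene carbons, C1 and C2, with C2 bonded to C4 and C1 bonded to C8. Two bonds break, C4-C2 and C8-C1. No bond forms between atoms that were apart on the left. C1-C2 rises to a double bond, and these two carbons leave as the second molecule on the right, `C=C`, which is ethylene. The other six skeleton carbons, C4, C11, C9, C8, C3 and C6, make up the benzene ring of `CC(C)[c:9]1[cH:11][cH:4][c:6](C#N)[c:3](C#N)[cH:8]1`. In that ring C4-C11, C4-C6, C9-C8 and C8-C3, drawn single on the left, gain double-bond character, and C11-C9 and C3-C6, drawn double on the left, lose double-bond character. C4 and C8 are the two carbons of that ring that change from four bonded neighbours to three.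

Both reaction energies are differences between the separate, relaxed molecules of the two sides, product side less reactant side; everything here is at B3LYP-D3(BJ)/def2-SVP in the gas phase, the geometries and harmonic frequencies too; the class is one in which one molecule becomes two; each species counts as an ideal gas at 1 atm, 298.15 K. A correction of -17.4 kcal/mol leads from this step's reaction energy of 4.6 kcal/mol in electronic energy to -12.8 kcal/mol in free energy. -14.0 kcal/mol is the entropy term by itself: splitting one molecule into two trades vibration for translation and rotation; beside the entropy term stands -3.4 kcal/mol of zero-point energy and thermal enthalpy. For the 8,144 computed steps of whatever class in which one molecule becomes two, the largest with 24 non-hydrogen atoms, the median of the corrections is -15.1 kcal/mol and four in five fall between -17.1 kcal/mol and -13.3 kcal/mol; for a step whose class is not counted, that gives: electronic reaction energy less 15.1 kcal/mol, margin 2.0 kcal/mol. The margin is too narrow for some kinds of splitting, though, which take off about 18 kcal/mol. The 149 steps counted for this class have their median correction at -16.5 kcal/mol, and four in five of the corrections lie between -17.0 kcal/mol and -15.8 kcal/mol; the step told here stands under that range. For a further step of the class: take 16.5 kcal/mol off its electronic reaction energy to obtain the one in free energy; margin 0.7 kcal/mol, that range's farthest reach from its median; what the margin covers is the correction's spread, not the error of a reaction energy. Here the rule by the count of molecules yields -10.5 kcal/mol and the calculation -12.8 kcal/mol: a gap of 2.3 kcal/mol, outside that rule's margin of 2.0 kcal/mol. The class's rule on this step: 4.6 kcal/mol less 16.5 kcal/mol gives -11.9 kcal/mol, 0.9 kcal/mol from the computed -12.8 kcal/mol, outside the class's margin of 0.7 kcal/mol; on this step the class's rule is the closer of the two.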